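`c1ccc([C:1]2=[C:9](c3ncco3)[CH2:2][C:3](=[O:7])[CH2:8]2)cc1`

A phenyl group sits on C1 and an oxazole ring, attached through its carbon between nitrogen and oxygen, sits on C9 in the reaction `c1ccc([C:1]2=[C:9](c3ncco3)[CH2:2][C:3](=[O:7])[CH2:8]2)cc1>>[O+:7]#[C-:3].c1ccc([C:1](=[CH2:8])[C:9](c2ncco2)=[CH2:2])cc1`. The step drawn here, read from left to right, is a cheletropic loss of carbon monoxide from a cyclic ketone to a diene. The reactant `[O:7]=[C:3]1[CH2:8][C:1](c2ccccc2)=[C:9](c2ncco2)[CH2:2]1` is a ring of five carbon atoms: C1, C9, C2, C3 and C8. C1 and C9 are joined by the ring's one carbon-carbon double bond, and each of them carries one ring substituent and no hydrogen. C3 is the carbonyl carbon, double-bonded to O7, and its remaining two bonds run to C2 and C8. C2 and C8 are methylene groups, each bearing two hydrogens; C2 stands next to C9 and C8 stands next to C1. The carbonyl group is thus separated from the alkene by one methylene group on either side. The two arms of the ring differ in what their alkene carbon bears: phenyl on the arm through C8, oxazole on the arm through C2. As drawn, no hydrogen moves, and neither the phenyl group nor the oxazole ring has a bond that changes. Two bonds break, C8-C3 and C2-C3, and these are the two ring bonds of the carbonyl carbon. C3 and O7 leave as carbon monoxide, `[C-:3]#[O+:7]`, in which C3 and O7 share a triple bond, with a formal positive charge on oxygen and a formal negative charge on carbon. The open chain that remains is the diene `[CH2:8]=[C:1]([C:9](=[CH2:2])c1ncco1)c1ccccc1`: C8-C1 and C9-C2 are its new double bonds, C1-C9 is now a single bond, and C8 and C2 are its two methylene ends. Gas phase, electronic energies, barriers from the reactant at its lowest located minimum; the geometries come from B3LYP-D3(BJ)/def2-SVP. Between B3LYP-D3(BJ)/def2-SVP and ωB97M-V/def2-TZVP this step's barrier moves by +0.6 kcal/mol: from 56.8 kcal/mol to 57.4 kcal/mol. The class's own record, 378 steps computed alike: a median move of +2.5 kcal/mol, eight of ten from +1.2 kcal/mol to +3.4 kcal/mol: this step lies under the lower end of that span. In eight of ten or more of these steps the class's median, added to the barrier at B3LYP-D3(BJ)/def2-SVP, gave the barrier at ωB97M-V/def2-TZVP to within 1.3 kcal/mol: on a next step of the class computed alike allow for that much. Held against this step: the sum, 59.3 kcal/mol, lies 1.9 kcal/mol from the barrier at ωB97M-V/def2-TZVP, 57.4 kcal/mol: outside the allowance.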